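`CCC(=O)[C:3]#[N+:5][S-:7].[CH2:4]=[O:1]`

Bonds to make: C3-C4 and S7-O1, as drawn in `CCC(=O)[C:3]#[N+:5][S-:7].[CH2:4]=[O:1]>>CCC(=O)[C:3]1=[N:5][S:7][O:1][CH2:4]1`. Nothing is drawn as breaking outright. C3-N5 is triple on the left and double on the right, and C4-O1 drops to a single bond.

Reading the left side atom by atom. One molecule is a chain of C3, N5 and S7, with a formal plus on N5 and a formal minus on S7. C3 also carries the ketone carbon, and that carbon carries an ethyl group. The other molecule is formaldehyde, with C4 doubly bonded to O1.

Now the right side. Both formal charges are gone. C3 keeps the ketone group and now holds C4 as well. S7 had N5 as its one neighbour and now has O1 as a second. O1 had C4 alone and now sits between C4 and S7. N5 keeps its two neighbours, C3 and S7.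

The product carries a five-membered ring. Going round it: C3, N5, S7, O1, C4, and back to C3. The ketone group hangs off the ring at C3. So the two ends of the chain take the two atoms of formaldehyde: C3 goes to its carbon, S7 to its oxygen.

As drawn, from left to right, this step is a 1,3-dipolar cycloaddition of a nitrile sulfide to a carbonyl group.

This way round is one of two ways in which these two partners could add; calculation alone does not settle which way such partners take in an experiment.

Conventions for these notes, to keep straight from here on. Energies are given in electronic energy at B3LYP-D3(BJ)/def2-SVP in the gas phase and a barrier is counted from the complex of the two partners, unless something else is named. Bond orders are Wiberg bond orders in the IAO basis.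

Now along the path, starting from the reactant end. Where does the transition state lie? The transition state is reached at 45% of the stretch of the path in which the bonds change. C3-C4 and S7-O1 are the bonds to look at there: 45% of the way along the stretch of the path in which the bonds change, the electronic energy at B3LYP-D3(BJ)/def2-SVP in the gas phase lies 15.7 kcal/mol above the complex of the two partners; C3-C4 measures 1.96 Å (bond order 0.42), S7-O1 measures 2.57 Å (0.25).

How high is the climb to that point? The calculation gives a barrier of 15.7 kcal/mol in electronic energy above the complex of the two partners at B3LYP-D3(BJ)/def2-SVP in the gas phase. Beside it stands a barrier of 18.5 kcal/mol in electronic energy above the complex of the two partners at ωB97M-V/def2-TZVP//B3LYP-D3(BJ)/def2-SVP in the gas phase.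

Is this transition state early or late? At the transition state the two forming bonds stand, on average, at 36% of their change in bond order; under 40% counts as early and over 60% as late, so it is early; the per cent of the stretch measures something else, the place on the way. Along the path the bonds change in one stage.

Next stop on the path, with C3-C4 and S7-O1 as the bonds to read again: 97% of the way along the stretch of the path in which the bonds change, the electronic energy at B3LYP-D3(BJ)/def2-SVP in the gas phase lies 8.7 kcal/mol below the complex of the two partners; C3-C4 measures 1.53 Å (bond order 0.96), S7-O1 measures 1.97 Å (0.76).

At 97% of that stretch the path is not yet at its end: the energy there lies 7.9 kcal/mol above the minimum at the product end of the path. The step as a whole comes to a reaction energy of -16.6 kcal/mol in electronic energy between the minima at the two ends of the path at B3LYP-D3(BJ)/def2-SVP in the gas phase. B3LYP-D3(BJ)/def2-SVP puts this step's reaction energy too high: on the same geometries ωB97M-V/def2-TZVP gives -30.5 kcal/mol.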